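I take the drawing first: `CC(C)[C:8]#[N+:5][O-:7].Cl[C:9]#[CH:1]>>CC(C)[c:8]1[n:5][o:7][c:9](Cl)[cH:1]1`. An isopropyl group sits on C8. Next to C8 stands N5, joined to it by a triple bond, and N5 carries O7. N5 has a formal plus charge and O7 a formal minus charge. In the other molecule, chlorine sits on C9 and hydrogen on C1, and these two carbons share a triple bond.

As drawn, from left to right, this step is a 1,3-dipolar cycloaddition of a nitrile oxide to an alkyne.

I count the new bonds. Two bonds form: C8-C1 and O7-C9. Each one ties an end of one molecule to an end of the other. The product as drawn is a ring of five atoms carrying the chlorine and the isopropyl group. At the saddle point, the reacting atoms C8, N5, O7, C9 and C1 form a ring of five atoms.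

Now the structures. The saddle point and the minima on both sides were optimised at B3LYP-D3(BJ)/def2-SVP in gas phase. The levels B3LYP/6-31G(d) and M06-2X/6-31G(d) are single points on those structures. My questions are plain. How high is the barrier where the structures were found? What does each single point give? How far does each stand from that reference?

Unless the sentence names something else, read every energy as electronic energy at B3LYP-D3(BJ)/def2-SVP in the gas phase and every barrier as measured from the separated molecules.

I begin where the structures were found. The calculation gives a barrier that comes to 11.2 kcal/mol in electronic energy above the separated molecules at B3LYP-D3(BJ)/def2-SVP in the gas phase. I keep the structures and change the level. The first single point yields a barrier that comes to 14.8 kcal/mol in electronic energy above the separated molecules at B3LYP/6-31G(d)//B3LYP-D3(BJ)/def2-SVP in the gas phase. The second one yields a barrier that comes to 14.7 kcal/mol in electronic energy above the separated molecules at M06-2X/6-31G(d)//B3LYP-D3(BJ)/def2-SVP in the gas phase.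

What about the whole step, from the two molecules to the ring? I start again at the reference, which has a reaction energy of -85.1 kcal/mol in electronic energy between the separate, relaxed molecules of the two sides at B3LYP-D3(BJ)/def2-SVP in the gas phase. The first single point has a reaction energy of -84.6 kcal/mol in electronic energy between the separate, relaxed molecules of the two sides at B3LYP/6-31G(d)//B3LYP-D3(BJ)/def2-SVP in the gas phase. The second one has a reaction energy of -92.2 kcal/mol in electronic energy between the separate, relaxed molecules of the two sides at M06-2X/6-31G(d)//B3LYP-D3(BJ)/def2-SVP in the gas phase.

I return to the barrier and take the gaps in the same order. With B3LYP-D3(BJ)/def2-SVP as the reference, B3LYP/6-31G(d)//B3LYP-D3(BJ)/def2-SVP gives a barrier, counted from the separated molecules, that is 3.6 kcal/mol higher, in electronic energy in the gas phase. And for the second single point, with B3LYP-D3(BJ)/def2-SVP as the reference, M06-2X/6-31G(d)//B3LYP-D3(BJ)/def2-SVP gives a barrier, counted from the separated molecules, that is 3.5 kcal/mol higher, in electronic energy in the gas phase. Outside that comparison, ωB97M-V/def2-TZVP, which benchmarks usually find more accurate, gives this step a reaction energy of -88.7 kcal/mol on the same geometries. ωB97M-V/def2-TZVP also gives this step a barrier of 15.3 kcal/mol, though it may overshoot there.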